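The first thought on seeing the structures would be of two molecules closing one ring. The step as drawn is `Cl/[CH:2]=[CH:7]/[CH:5]=[CH2:3].FC(F)[CH:8]=[O:1]>>FC(F)[C@@H:8]1[CH2:3][CH:5]=[CH:7][C@@H:2](Cl)[O:1]1`. As drawn, from left to right, this step is a hetero-Diels-Alder reaction of a diene with a heterodienophile. Partner A is `[CH2:3]=[CH:5]/[CH:7]=[CH:2]/Cl`, which bears C2, C3, C5 and C7, and partner B is `[O:1]=[CH:8]C(F)F`, which bears O1 and C8. In partner A, C2 carries the chlorine and is joined to C7 by a double bond, while C3 is a methylene end joined to C5 by a double bond. In partner B, C8 is the carbonyl carbon and carries the difluoromethyl group. Two bonds form, C3-C8 and C2-O1, and the product is a six-membered ring of O1, C8, C3, C5, C7 and C2. C8-O1, C2-C7 and C3-C5 drop to single bonds, and C5-C7 rises to a double bond.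

From these structures alone, the forecaster reasoned that the difluoromethyl group would pull electron density from the carbonyl and make C8 strongly electrophilic. The chlorine on C2 should push some density through the diene toward C3. The forecaster expected C3 to attack C8 as the natural pairing, and it expected that bond to be well formed at the transition state. Oxygen was thought to be the poorer acceptor at the other end of the diene. C2 should tolerate the positive character that a lagging carbon-oxygen bond would bring, and the forecaster expected that bond to stay long. The forecaster judged that one long bond and an unclosed ring would place the transition state early on the path to the product. For the barrier it reasoned that the entropy cost of joining two molecules would come on top of the electronic barrier.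

The calculation locates an exo transition state with a single imaginary frequency of 506i cm-1. The carbon-carbon bond that forms is traced by a C3-C8 distance of 1.52 Å at the product end of the path and a C3-C8 distance of 2.02 Å at the transition state. The forecast of 2.05 Å for C3-C8 is 0.03 Å longer than the calculated value and counts as a hit. The carbon-oxygen bond on the other side of the ring has a C2-O1 distance of 1.37 Å at the product end of the path and a C2-O1 distance of 2.12 Å at the transition state. The forecast of 2.50 Å for C2-O1 is 0.38 Å longer than the calculated value.

How far have the bonds come at this geometry? By bond order is meant the Wiberg bond order in the IAO basis, by charge the IAO charge, at B3LYP-D3(BJ)/def2-SVP. The two new bonds stand at a bond order of 0.48 for C3-C8 at the transition state and a bond order of 0.29 for C2-O1. The three carbon-carbon bonds of the diene frame have a bond order of 1.42 for C5-C7, a bond order of 1.40 for C3-C5 and a bond order of 1.45 for C7-C2. The carbonyl bond has a bond order of 1.46 for C8-O1. C3-C8 stands at 47% of its change in bond order, and C2-O1 stands at 27% of its change in bond order. At the transition state, C2-O1 is less advanced than C3-C8. The motion across the saddle point speaks to the same two bonds: C3-C8 makes up 74% of the stretching of the two forming bonds in the imaginary mode, and C2-O1 makes up 26% of the stretching of the two forming bonds in the imaginary mode. The two forming bonds have made 37% of their change in bond order on average at the transition state. On the place of this structure along the path, the blind forecast that the transition state would be early holds: the transition state is early.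

The energies come next. What follows is free energy (low modes after Grimme, 1 M) at ωB97M-V/def2-TZVP on geometries from B3LYP-D3(BJ)/def2-SVP in the gas phase, with each barrier counted from the separated molecules, wherever nothing else is named. Between the frontier orbitals of the two molecules, the gap from the HOMO of partner B to the LUMO of partner A at B3LYP-D3(BJ)/def2-SVP, 6.6 eV, is larger than the gap from the HOMO of partner A to the LUMO of partner B at B3LYP-D3(BJ)/def2-SVP, 4.6 eV. The next question is how much charge passes from one molecule to the other. Partner A has given up 0.26 e of charge at the transition state, and partner B has taken up 0.26 e of charge at the transition state. Bringing each molecule into its reacting shape has a price. The electronic distortion energy of partner B at B3LYP-D3(BJ)/def2-SVP in the gas phase, 15.7 kcal/mol, is smaller than that of partner A, 23.0 kcal/mol. Against that price stands an electronic interaction energy of -26.4 kcal/mol between the two distorted partners at the transition state at B3LYP-D3(BJ)/def2-SVP in the gas phase. The two sides of the step are separated by a reaction energy of -20.6 kcal/mol in free energy (low modes after Grimme, 1 M) between the separate, relaxed molecules of the two sides at ωB97M-V/def2-TZVP//B3LYP-D3(BJ)/def2-SVP in the gas phase. The climb to the transition state appears as a barrier of 12.4 kcal/mol in electronic energy above the separated molecules at B3LYP-D3(BJ)/def2-SVP in the gas phase. In free energy the step has a barrier of 33.0 kcal/mol in free energy (low modes after Grimme, 1 M) above the separated molecules at ωB97M-V/def2-TZVP//B3LYP-D3(BJ)/def2-SVP in the gas phase. The blind forecast of 28.0 kcal/mol for the barrier in free energy (low modes after Grimme, 1 M) above the separated molecules at ωB97M-V/def2-TZVP//B3LYP-D3(BJ)/def2-SVP in the gas phase lies 5.0 kcal/mol under the calculated value.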